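Look with me at the groups on the reacting atoms in `N#CC[N:4]=[N+:6]=[N-:9].NC(=O)[CH:7]=[CH2:8]>>N#CC[N:4]1[N:6]=[N:9][CH2:8][C@H:7]1C(N)=O`. What sits on N4? A methylene carbon, and on that carbon a cyano group. N4 is the azide nitrogen that bears a substituent; N6 is the middle nitrogen, with a formal positive charge, and N9 is the end nitrogen, with a formal negative charge and no substituent. Now the other molecule: what does it carry? C7 bears one hydrogen and a primary amide group, attached through the carbonyl carbon, and C8 is a methylene end with two hydrogens and no substituent. You have, then, one substituent on the alkene, at C7, and a cyano group one atom away from N4.

The step drawn here, read from left to right, is a 1,3-dipolar cycloaddition of an azide to an alkene.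

Which atoms meet? Follow the labels across the arrow. N4 ends up bonded to C7, and N9 ends up bonded to C8. That joins the azide nitrogen bearing the substituent to the alkene carbon bearing the amide group, and the unsubstituted end nitrogen to the methylene end. Two bonds form in this step: N4-C7 and N9-C8. And the bonds already there? N4-N6 drops to a single bond. C7-C8 drops to a single bond. Between N6 and N9 the product is drawn with a double bond, and it carries no formal charges.

What does the product look like? You get a ring of five atoms, running N4, N6, N9, C8, C7 and back to N4. N4 still carries its methylene carbon with the cyano group. C7 still carries the amide group and one hydrogen, and it is drawn with a defined configuration. C8 is now a ring methylene. At the saddle point the reacting atoms form a ring of five atoms, and the calculation gives the amide carbonyl group as s-trans to the reacting C7-C8 double bond.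

A bond's progress is the share made of its change in Wiberg bond order from end to end of the path; the energies, electronic, in the gas phase, at B3LYP-D3(BJ)/def2-SVP, count from the complex of the two partners. The barrier comes to 20.7 kcal/mol, the reaction energy to -17.2 kcal/mol. The saddle point in numbers: N4-C7 2.16 Å (bond order 0.31) and N9-C8 2.10 Å (bond order 0.39). At the saddle point the two forming bonds have come 36% of their way on the mean; its class, 434 steps computed alike, has a median of 35%, with eight of ten from 26% to 39%: this step lies inside that span. Of these steps the half with a reaction energy of -21.0 kcal/mol or under has its saddle points at a median of 34%, the other half at 37%: in this class the bonds have come less far at the saddle points of the more downhill steps; this step is of the less downhill half. Three classes computed alike, in the order of their median reaction energies, each with that median and with the median of how far the bonds have come at its saddle points: 67 steps of the kind an allylboration of an aldehyde: -36.4 kcal/mol, 38%; this step's own class, 434 steps: -21.0 kcal/mol, 35%; 509 steps of the kind a Cope rearrangement: -2.0 kcal/mol, 49%. Within 9 points of the median of this step's class: there lie eight of ten or more of its steps, and so much a next step of the class has to allow for; less far the more downhill that next step is.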